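The forecaster could see the structures, the bonds that change, the level and the medium. It could see no number from the calculation. The step as drawn is `CS[C@]1(C)C[C@H:1]2[N:7]=[N:6][C@@H:2]1[CH:5]=[N:8]2>>CS[C@]1(C)C[CH:1]=[N:8][CH:5]=[CH:2]1.[N:6]#[N:7]`.

The step drawn here, read from left to right, is a retro-Diels-Alder loss of dinitrogen from the bicyclic adduct of an azine and an alkene.

The left side is a six-membered ring with one ring nitrogen and a two-nitrogen bridge across it. One saturated ring carbon bears the methylthio and methyl groups. The right side holds a six-membered ring with one nitrogen, plus a molecule of dinitrogen. Reading the labels, the bridge joins C1 and C2 through N7 and N6. The bonds C2-N6 and N7-C1 break, and N6-N7 rises to a triple bond. In the ring, C2-C5 and C1-N8 each rise to a double bond, while N8-C5 drops to a single bond.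

The forecaster reasoned that gaining a nitrogen-nitrogen triple bond should make the step strongly exothermic. It concluded that the transition state should come early. It expected both breaking bonds to be stretched only moderately. A cyclic array of six electrons and an excellent leaving fragment should give a low barrier. The forecaster reasoned that N8 on C1 would put the two breaking bonds in slightly different surroundings. It expected C2-N6 to be somewhat shorter than N7-C1 at the transition state.

Now to the calculation, beginning with the overall course of the step. The path has a single stage.

The lengths come next, one breaking bond at a time. The calculation gives a C2-N6 distance of 1.52 Å at the reactant end of the path and a C2-N6 distance of 1.86 Å at the transition state. The forecast of 2.05 Å for C2-N6 was 0.19 Å too long.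

For the other breaking bond, the optimised structures have an N7-C1 distance of 1.51 Å at the reactant end of the path and an N7-C1 distance of 1.77 Å at the transition state. The forecast of 2.15 Å for N7-C1 was 0.38 Å too long.

Set side by side, C2-N6 at the transition state, 1.86 Å, is longer than N7-C1, 1.77 Å. The forecast that C2-N6 would be the shorter of the two does not hold.

Lengths give one view of the saddle point, and bond orders give another. The charges are IAO charges and the bond orders are of Wiberg's kind, in the IAO basis, at B3LYP-D3(BJ)/def2-SVP. Around the ring, the saddle point shows a bond order of 1.24 for C2-C5 at the transition state, a bond order of 1.25 for C1-N8 and a bond order of 1.59 for N8-C5. The pair of nitrogens has a bond order of 2.32 for N6-N7. The two bonds on their way out carry a bond order of 0.56 for C2-N6 and a bond order of 0.61 for N7-C1.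

How far have these two travelled? C2-N6 stands at 40% of its change in bond order, and N7-C1 stands at 34% of its change in bond order. On average the two breaking bonds stand at 37% of their change in bond order, with a synchronicity of 0.92 at the transition state. The blind forecast that the transition state would be early holds: the saddle point is early.

That leaves the energies. For these, what follows is electronic energy at ωB97M-V/def2-TZVP on geometries from B3LYP-D3(BJ)/def2-SVP in the gas phase wherever nothing else is named, with each barrier counted from the reactant at its lowest located minimum. Over the whole step, the calculation gives a -36.7 kcal/mol reaction energy in electronic energy between the separate, relaxed molecules of the two sides at ωB97M-V/def2-TZVP//B3LYP-D3(BJ)/def2-SVP in the gas phase.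

The height of the saddle point is the last question. With the saddle point and the minima on both sides kept as optimised at B3LYP-D3(BJ)/def2-SVP, the barrier in electronic energy above the reactant at its lowest located minimum in the gas phase comes to 7.0 kcal/mol at B3LYP-D3(BJ)/def2-SVP, 8.8 kcal/mol at M06-2X/def2-TZVP, 10.5 kcal/mol at ωB97X-D/6-311+G(d,p), 11.8 kcal/mol at ωB97X-D/def2-SVP and 10.5 kcal/mol at ωB97M-V/def2-TZVP. The blind forecast of 17.0 kcal/mol for the barrier in electronic energy above the reactant at its lowest located minimum at ωB97M-V/def2-TZVP//B3LYP-D3(BJ)/def2-SVP in the gas phase was 6.5 kcal/mol too high.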